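I start with the two molecules as drawn. One is `N#C[C:9]#[N+:5][O-:3]`. It is a chain: a cyano group sits on C9, C9 is triply bonded to N5, N5 bears a formal positive charge, and O3 at the end bears a formal negative charge. The other is `C[C:1]1=[CH:7]CCC1=O`. It is a ring of five carbons with a ketone in it. C1 and C7 share the double bond. C1 bears a methyl group and sits next to the carbonyl carbon. C7 bears a hydrogen and sits next to a methylene group.

The chain has two ends that can bond, C9 and O3. The double bond has two ends as well, C1 and C7. That gives me a fork.

On path 2, C9-C7 forms and O3-C1 forms. The oxygen lands on the carbon with the methyl group, and the product is `C[C@]12ON=C(C#N)[C@H]1CCC2=O`.

On path 1, C9-C1 forms and O3-C7 forms. Now the carbon of the chain lands on the carbon with the methyl group, and the product is `C[C@]12C(=O)CC[C@H]1ON=C2C#N`.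

Either way a second ring is fused onto the ring of the ketone, and the reacting atoms form a ring of five atoms at the transition state. Either way the triple bond of the chain is drawn as a double bond in the product, and the double bond of the ketone's ring is drawn as a single one.

My questions are these. How far have the new bonds come at each saddle point? Where does the charge sit on C1 and C7? How high is each barrier? How do the reaction energies compare?

I need a convention for bonds and charges: the bond orders are of Wiberg's kind, in the IAO basis and the charges are IAO charges, at B3LYP-D3(BJ)/def2-SVP.

I take path 2. In its optimised saddle point C9-C7 has covered 30% of the way to its product bond order at the transition state of path 2, and O3-C1 has covered 18% of the way to its product bond order. On the two carbons of the former double bond I find a charge of -0.13 e on C7 and a charge of 0.00 e on C1.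

I turn to path 1. Here C9-C1 has covered 28% of the way to its product bond order at the transition state of path 1, and O3-C7 has covered 25% of the way to its product bond order. Its two ring carbons carry a charge of -0.05 e on C1 and a charge of -0.07 e on C7.

As for the position along the way, the transition state is early in both paths. For the two ends of the chain, the two paths are about the same in the charge on C9 and the charge on O3, all at the transition state.

Now the energies. A note on them before anything else: energies are given in electronic energy at ωB97M-V/def2-TZVP//B3LYP-D3(BJ)/def2-SVP in the gas phase, unless something else is named, and a barrier is counted from the separated molecules.

From the common zero, the calculation finds that the barrier in electronic energy above the separated molecules at ωB97M-V/def2-TZVP//B3LYP-D3(BJ)/def2-SVP in the gas phase on path 1, 14.0 kcal/mol, and that on path 2, 13.7 kcal/mol, are about the same.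

What about the gap between them? Computed, the barrier in electronic energy above the separated molecules at ωB97M-V/def2-TZVP//B3LYP-D3(BJ)/def2-SVP in the gas phase of path 2 and that of path 1 lie 0.3 kcal/mol apart, which counts as about the same.

Next I ask what each product side is worth. In the calculation the reaction energy in electronic energy between the separate, relaxed molecules of the two sides at ωB97M-V/def2-TZVP//B3LYP-D3(BJ)/def2-SVP in the gas phase on path 1, -46.9 kcal/mol, and that on path 2, -46.8 kcal/mol, are about the same.

I also look at the energies of the geometries themselves, where the barrier in electronic energy above the separated molecules at B3LYP-D3(BJ)/def2-SVP in the gas phase on path 1, 10.4 kcal/mol, and that on path 2, 9.7 kcal/mol, are about the same.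

That leaves the verdict on the fork: path 2 and path 1 lie too close to name a winner.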